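Student: When somebody quotes "the barrier" of this cycloaddition, which number do they mean?

Tutor: Let us begin with the two molecules as drawn. The diene `C[C:1]1=[CH:7]C[CH:2]=[CH:3]1` is a five-membered ring that carries a methyl group on C1, and its two double bonds are C7-C1 and C3-C2. The ends C7 and C2 are both joined to the ring's methylene carbon. The alkene partner `O=C[C:8](Cl)=[CH2:4]` has an unsubstituted methylene end, C4, and a carbon C8 that bears both a chlorine atom and an aldehyde group. In the product `C[C:1]1=[CH:3][C@H:2]2C[C@@H:7]1[CH2:4][C@:8]2(Cl)C=O` two bonds are new: C7-C4 forms and C2-C8 forms. C1-C3 rises to a double bond. C7-C1, C3-C2 and C4-C8 each drop to a single bond. The reacting atoms make up a ring of six atoms at the transition state, which the calculation labels exo, with the partner s-cis.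

So there is a single saddle point. How high does it lie, and above what? Do the two molecules count as the starting point while they are still apart, or once they have met in a complex? And what does the same geometry give when the energy is evaluated by other methods?

A convention comes before any figure: the level is ωB97M-V/def2-TZVP//B3LYP-D3(BJ)/def2-SVP in the gas phase and the energies are given in electronic energy, unless something else is named; a barrier is counted from the separated molecules. On that footing the saddle point shows a barrier of 9.3 kcal/mol in electronic energy above the separated molecules at ωB97M-V/def2-TZVP//B3LYP-D3(BJ)/def2-SVP in the gas phase.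

Now move the starting point. The two partners form a complex on the way to the saddle point, and from that minimum the computed climb is a barrier of 15.1 kcal/mol in electronic energy above the complex of the two partners at ωB97M-V/def2-TZVP//B3LYP-D3(BJ)/def2-SVP in the gas phase.

The next thing to vary is the method. With the geometries untouched, the barrier in electronic energy above the separated molecules in the gas phase, always with the saddle point and the minima on both sides as optimised at B3LYP-D3(BJ)/def2-SVP, comes to 1.6 kcal/mol at B3LYP-D3(BJ)/def2-SVP, 5.6 kcal/mol at B3LYP-D3(BJ)/def2-TZVP, 5.8 kcal/mol at M06-2X/6-311+G(d,p), 2.7 kcal/mol at PBE0-D3(BJ)/def2-TZVP and 9.3 kcal/mol at ωB97M-V/def2-TZVP. Each entry can also be read as a shift against the method that produced the geometries. For the first of them, set against B3LYP-D3(BJ)/def2-SVP, B3LYP-D3(BJ)/def2-TZVP//B3LYP-D3(BJ)/def2-SVP raises the barrier, counted from the separated molecules, by 4.0 kcal/mol, both in electronic energy in the gas phase. For the second functional, set against B3LYP-D3(BJ)/def2-SVP, M06-2X/6-311+G(d,p)//B3LYP-D3(BJ)/def2-SVP raises the barrier, counted from the separated molecules, by 4.2 kcal/mol, both in electronic energy in the gas phase. For the third, set against B3LYP-D3(BJ)/def2-SVP, PBE0-D3(BJ)/def2-TZVP//B3LYP-D3(BJ)/def2-SVP raises the barrier, counted from the separated molecules, by 1.1 kcal/mol, both in electronic energy in the gas phase.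

How far apart do the two zeros lie at the geometry's own method? There, counted from the complex of the two partners the barrier in electronic energy at B3LYP-D3(BJ)/def2-SVP in the gas phase is 8.9 kcal/mol higher than counted from the separated molecules. Keep basis-set superposition in mind: with a double-zeta basis, partners that sit close use each other's basis functions, so the complex and the saddle point both come out a few kcal/mol too low relative to the separated molecules.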